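`Br[C@H:2]1[CH:1]=[CH:6][O:4]1`

Start with what sits around the reacting atoms. The reactant has a four-membered ring. C2 carries a bromine and a hydrogen and is bonded to the ring oxygen O4. Next to it stands C1, which shares the ring's one double bond with C6, and C6 closes the ring back to O4. The step as drawn is `Br[C@H:2]1[CH:1]=[CH:6][O:4]1>>Br/[CH:2]=[CH:1]/[CH:6]=[O:4]`. As drawn, from left to right, this step is a four-electron ring opening of a 2H-oxete.

Reading across the arrow, O4-C2 breaks. O4-C6 rises to a double bond, C1-C2 rises to a double bond, and C6-C1 drops to a single bond. The bromine stays on C2, and the product is an open chain with a carbonyl group at one end.

As someone planning to make or use this ring, I ask one plain thing: how high is the barrier? But which barrier? What happens to the figure when the kind of energy changes? What happens when the method changes, and what happens in a solvent?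

Unless something else is named, an energy here is an electronic energy at ωB97M-V/def2-TZVP on geometries from B3LYP-D3(BJ)/def2-SVP in the gas phase, and a barrier is counted from the reactant at its lowest located minimum. Starting from there, the ring opening has a barrier in electronic energy above the reactant at its lowest located minimum at ωB97M-V/def2-TZVP//B3LYP-D3(BJ)/def2-SVP in the gas phase that comes to 23.3 kcal/mol.

Now go through the kinds of energy in turn. With zero-point energy counted in, the step has a barrier in electronic energy with zero-point energy above the reactant at its lowest located minimum at ωB97M-V/def2-TZVP//B3LYP-D3(BJ)/def2-SVP in the gas phase that comes to 21.9 kcal/mol. Enthalpy comes next, with a barrier in enthalpy above the reactant at its lowest located minimum at ωB97M-V/def2-TZVP//B3LYP-D3(BJ)/def2-SVP in the gas phase that comes to 21.8 kcal/mol. Moving on to free energy, the calculation has a barrier in free energy (harmonic, 1 atm) above the reactant at its lowest located minimum at ωB97M-V/def2-TZVP//B3LYP-D3(BJ)/def2-SVP in the gas phase that comes to 21.9 kcal/mol. Changing the standard state brings a barrier in free energy (harmonic, 1 M) above the reactant at its lowest located minimum at ωB97M-V/def2-TZVP//B3LYP-D3(BJ)/def2-SVP in the gas phase that comes to 21.9 kcal/mol.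

The treatment of low modes after Grimme gives each vibration an entropy between that of a harmonic oscillator and that of a free rotor, the softer the vibration the closer to the rotor, while zero-point energy and enthalpy stay harmonic. With that treatment, the ring opening shows a barrier in free energy (low modes after Grimme, 1 atm) above the reactant at its lowest located minimum at ωB97M-V/def2-TZVP//B3LYP-D3(BJ)/def2-SVP in the gas phase that comes to 21.9 kcal/mol. The other standard state gives a barrier in free energy (low modes after Grimme, 1 M) above the reactant at its lowest located minimum at ωB97M-V/def2-TZVP//B3LYP-D3(BJ)/def2-SVP in the gas phase that comes to 21.9 kcal/mol. For the method that supplied the geometries, going from electronic energy to free energy (harmonic, 1 atm) at B3LYP-D3(BJ)/def2-SVP in the gas phase lowers the barrier, counted from the reactant at its lowest located minimum, by 1.4 kcal/mol.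

Now hold the structures still and change the method. Keeping the structures of the saddle point and of the minima on both sides as B3LYP-D3(BJ)/def2-SVP gave them, the barrier in electronic energy above the reactant at its lowest located minimum in the gas phase is 19.3 kcal/mol at B3LYP-D3(BJ)/def2-SVP, 19.3 kcal/mol at B3LYP/6-31G(d), 21.8 kcal/mol at PBE0-D3(BJ)/def2-TZVP and 23.3 kcal/mol at ωB97M-V/def2-TZVP. Taking the geometry's own level as the yardstick, in electronic energy in the gas phase, the change from B3LYP-D3(BJ)/def2-SVP to B3LYP/6-31G(d)//B3LYP-D3(BJ)/def2-SVP moves the barrier, counted from the reactant at its lowest located minimum, by 0.0 kcal/mol, which counts as about the same. Against that yardstick again, in electronic energy in the gas phase, the change from B3LYP-D3(BJ)/def2-SVP to PBE0-D3(BJ)/def2-TZVP//B3LYP-D3(BJ)/def2-SVP raises the barrier, counted from the reactant at its lowest located minimum, by 2.5 kcal/mol.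

Last comes the surrounding medium. With a first continuum solvent, going from the gas phase to a conductor-like polarizable continuum model of acetonitrile at B3LYP-D3(BJ)/def2-SVP, in electronic energy, moves the barrier, counted from the reactant at its lowest located minimum, by 0.0 kcal/mol, which counts as about the same. With a second model of that solvent, going from the gas phase to the SMD (solvation model based on density) continuum model of acetonitrile at B3LYP-D3(BJ)/def2-SVP, in electronic energy, moves the barrier, counted from the reactant at its lowest located minimum, by 0.6 kcal/mol, which counts as about the same. Turning to the other solvent, going from the gas phase to a conductor-like polarizable continuum model of toluene at B3LYP-D3(BJ)/def2-SVP, in electronic energy, moves the barrier, counted from the reactant at its lowest located minimum, by 0.0 kcal/mol, which counts as about the same. Its second model adds that going from the gas phase to the SMD (solvation model based on density) continuum model of toluene at B3LYP-D3(BJ)/def2-SVP, in electronic energy, moves the barrier, counted from the reactant at its lowest located minimum, by 0.3 kcal/mol, which counts as about the same.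

Where does the step lead? The ring opening has a -29.0 kcal/mol reaction energy in electronic energy between the minima at the two ends of the path at B3LYP-D3(BJ)/def2-SVP in the gas phase. The step shows a -24.1 kcal/mol reaction energy in electronic energy between the minima at the two ends of the path at ωB97M-V/def2-TZVP//B3LYP-D3(BJ)/def2-SVP in the gas phase.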